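`C[n:2]1[n:5][c:4](-c2ccccc2)[o:9][c:6]1=O`

C4-O9 and N2-C6 are the bonds at stake in `C[n:2]1[n:5][c:4](-c2ccccc2)[o:9][c:6]1=O>>C[N-:2][N+:5]#[C:4]c1ccccc1.O=[C:6]=[O:9]`. The step drawn here, read from left to right, is a loss of carbon dioxide from a 1,3,4-oxadiazol-2(3H)-one to a nitrile imine.

The reactant `C[n:2]1[n:5][c:4](-c2ccccc2)[o:9][c:6]1=O` is a five-membered ring built from two nitrogens, two carbons and one oxygen. Going round it by label, N2 is joined to N5, N5 to C4, C4 to O9, O9 to C6, and C6 back to N2. Three of these ring atoms carry something outside the ring: N2 bears the methyl group, C4 bears the phenyl group, and C6 bears the carbonyl oxygen. N5 and O9 carry no group, and no ring atom bears a hydrogen.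

Two bonds break in this step. C4-O9 breaks, and this is the link between the ring oxygen and the carbon that holds the phenyl group. N2-C6 breaks as well, and this is the link between the nitrogen that holds the methyl group and the carbonyl carbon. No bond forms between atoms that are apart in the reactant: every pair of atoms bonded in the products is already bonded in the ring. A ring cut in two places falls into two fragments, so two molecules stand on the right of the arrow.

One fragment holds C6, O9 and the carbonyl oxygen. It is carbon dioxide, `O=[C:6]=[O:9]`, and C6-O9 rises to a double bond there, beside the double bond that C6 has to the carbonyl oxygen. The other fragment holds N2, N5 and C4, with the methyl group and the phenyl group still on the atoms that bear them in the reactant. It is the nitrile imine `C[N-:2][N+:5]#[C:4]c1ccccc1`. In this product C4-N5 is drawn as a triple bond, with the phenyl group on C4. N5 carries a formal positive charge, and N2 carries a formal negative charge next to its methyl group.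

Energies are electronic, at B3LYP-D3(BJ)/def2-SVP in the gas phase, counted from the minimum at the reactant end of the path; how far a bond has come means the share made of its change in Wiberg bond order between the path's two ends. The step has a barrier of 54.6 kcal/mol and a reaction energy of +43.0 kcal/mol. The saddle point in numbers: C4-O9 2.48 Å (bond order 0.11) and N2-C6 1.66 Å (bond order 0.62). There the two breaking bonds have come 69% of their way on the mean; in its class, 44 steps computed alike, the median is 70% and eight of ten lie between 68% and 70%: this step lies at the lower edge of that span, within a point of its end. Halved at the median of their reaction energies, +37.1 kcal/mol, these steps show a median of 70% at the saddle points of the less uphill half and of 70% in the other half: within a point of each other: in this class the two halves do not part; this step is of the more uphill half. Three classes computed alike, in the order of their median reaction energies, each with that median and with the median of how far the bonds have come at its saddle points: a 1,3-dipolar cycloaddition of an azimine to an alkyne, 298 steps: -50.3 kcal/mol, 30%; a 1,3-dipolar cycloaddition of a nitrone to an alkene, 397 steps: -20.2 kcal/mol, 39%; this step's class, 44 steps: +37.1 kcal/mol, 70%. Of every 100 steps of this step's class 98 have the bond in C4-O9's place further along at the saddle point, 0 the one in N2-C6's place, and in 2 the two are level or no call can be made; in this step C4-O9 is the further along. On a next step of this step's class allow for 2 points to either side of the class's median: eight of ten or more of its steps lie within that.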